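`COC(=O)C[C:1]#[N+:5][S-:7].c1coc([CH:3]=[O:8])n1`

Two bonds have to be made, C1-C3 and S7-O8, in the step `COC(=O)C[C:1]#[N+:5][S-:7].c1coc([CH:3]=[O:8])n1>>COC(=O)C[C:1]1=[N:5][S:7][O:8][C@@H:3]1c1ncco1`. C1 bears a methylene group that leads to the ester group, and N5 carries S7. C3 is the aldehyde carbon on the heterocycle, and O8 is its oxygen. The drawn triple bond C1-N5 ends as a double bond, and the drawn double bond C3-O8 drops to a single bond. C1, N5, S7, O8 and C3 end up in one ring, and C3 becomes a stereocentre.

What has to be known about this step? How high does its saddle point lie, counted from what, and does that height stay put when the method changes?

As drawn, from left to right, this step is a 1,3-dipolar cycloaddition of a nitrile sulfide to a carbonyl group.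

This way round is one of two ways in which these two partners could add; calculation alone does not settle which way such partners take in an experiment.

A height means nothing until its zero and its terms are named. Those terms come next: unless something else is named, barriers are counted from the separated molecules and given in electronic energy, in the gas phase, at ωB97M-V/def2-TZVP//B3LYP-D3(BJ)/def2-SVP. So how high is the saddle point on those terms? The calculation finds a barrier of 10.9 kcal/mol above the separated molecules, in electronic energy at ωB97M-V/def2-TZVP//B3LYP-D3(BJ)/def2-SVP in the gas phase.

Is that one number all that can be called the barrier? A sceptic keeps the structures fixed and asks what happens when only the method applied to them is changed. Side by side, the barrier in electronic energy above the separated molecules in the gas phase, always with the saddle point and the minima on both sides as optimised at B3LYP-D3(BJ)/def2-SVP, comes to 7.1 kcal/mol at B3LYP-D3(BJ)/def2-SVP, 18.4 kcal/mol at B3LYP/6-31G(d), 10.4 kcal/mol at ωB97X-D/def2-SVP and 10.9 kcal/mol at ωB97M-V/def2-TZVP.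

Each of these needs a reference point, and the natural one is the method that produced the geometries. How far from it does the smaller basis set of the older functional stand? Set against B3LYP-D3(BJ)/def2-SVP, B3LYP/6-31G(d)//B3LYP-D3(BJ)/def2-SVP raises the barrier, counted from the separated molecules, by 11.3 kcal/mol (this shift includes the effect of dropping the dispersion correction); both barriers are in electronic energy in the gas phase.

The same question goes to the range-separated functional. Set against B3LYP-D3(BJ)/def2-SVP, ωB97X-D/def2-SVP//B3LYP-D3(BJ)/def2-SVP raises the barrier, counted from the separated molecules, by 3.3 kcal/mol; both barriers are in electronic energy in the gas phase.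

One thing is still missing, and that is where the step leads once the saddle point is passed.

The step has a -5.9 kcal/mol reaction energy between the minima at the two ends of the path, in electronic energy at B3LYP-D3(BJ)/def2-SVP in the gas phase.

It also has a -20.7 kcal/mol reaction energy between the minima at the two ends of the path, in electronic energy at ωB97M-V/def2-TZVP//B3LYP-D3(BJ)/def2-SVP in the gas phase.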